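Question: which bonds change in `N#C[C:1]1=[CH:4][C@@H:6]2[CH:10]=[C:9](c3ccccc3)[C@H:2]1[CH2:7][CH2:3]2>>N#C[c:1]1[cH:2][c:9](-c2ccccc2)[cH:10][cH:6][cH:4]1.[CH2:7]=[CH2:3]`, and between which labelled atoms?

As drawn, from left to right, this step is a retro-Diels-Alder loss of an alkene from a bicyclooctadiene to an arene.

The cyano group sits on C1 and the phenyl group on C9, and both of these carbons are bonded to the bridgehead C2. The other bridgehead, C6, is bonded to C4 and C10, each of which carries one hydrogen. C2 and C6 carry one hydrogen each. Three bridges join them: C1 and C4, linked by a double bond; C9 and C10, linked by a double bond; and the methylene carbons C7 and C3, linked by a single bond, with C7 on C2 and C3 on C6.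

The two bonds that break are C6-C3 and C2-C7, each between a bridgehead and a methylene carbon. C7-C3 rises to a double bond. These two carbons make up the ethene `C=C`. The six carbons C1, C2, C9, C10, C6 and C4 make up the benzene ring of `N#C[c:1]1[cH:4][cH:6][cH:10][c:9](-c2ccccc2)[cH:2]1`, where the cyano and phenyl groups stand meta to each other. C6-C10, C6-C4, C9-C2 and C2-C1 gain double-bond character. C1-C4 and C10-C9, drawn double in the reactant, are ring bonds of the arene in the product.

The barriers told here are electronic energies, all at B3LYP-D3(BJ)/def2-SVP; a solvent model enters by single points alone, on the geometries optimised in the gas phase; the zero of every barrier is the reactant at its lowest located minimum. This step has a barrier of 30.0 kcal/mol in the gas phase and one of 29.8 kcal/mol in a conductor-like polarizable continuum model of toluene, a shift of -0.2 kcal/mol with the change of medium. With 158 steps of this class counted, the shift of the barrier has -0.4 kcal/mol as its median and -0.6 kcal/mol to -0.1 kcal/mol as the span of eight in ten; this step is one of the counted; it lies within that span. Turning to a further step of this class, take 0.4 kcal/mol off its barrier in the gas phase to estimate the one in the conductor-like model of toluene, the margin being 0.3 kcal/mol, the farthest that the span runs from its median; that margin is on the change of medium alone; at 0.3 kcal/mol the margin is over half of the median's 0.4 kcal/mol: the rule says which way the barrier shifts rather than how far. Taking this step as the case, 30.0 kcal/mol less 0.4 kcal/mol is 29.6 kcal/mol; the barrier computed in the conductor-like model of toluene is 29.8 kcal/mol, a distance of 0.2 kcal/mol, inside the margin; the barrier in the gas phase, left as it is, lies just as far from the value computed in the conductor-like model of toluene, 0.2 kcal/mol.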